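`COC(=O)C[N+:6]([BH-:7](C)C)=[CH2:3]>>COC(=O)C[N:6]([B:7](C)C)[CH3:3]` and `CC(=O)OC[N+:6]([BH-:7](C)C)=[CH2:3]>>CC(=O)OC[N:6]([B:7](C)C)[CH3:3]`.

One class holds both reactions shown: taken from left to right as drawn, either one is a hydride shift from boron to carbon in the Lewis adduct of a borane and an imine.

The two drawings differ at one spot, the group on N6. Reading outward from N6, the (methoxycarbonyl)methyl member runs through a methylene, a carbonyl carbon, an oxygen and a methyl group; the acetoxymethyl member runs through a methylene, an oxygen, a carbonyl carbon and a methyl group. The two groups hold the same atoms, with the ester link turned round. On the left-hand side of each reaction stands the adduct: N6 carries a formal plus charge and a double bond to C3, a methylene end, and B7 carries a formal minus charge and H7. On the right-hand side stands a neutral molecule in which C3 has become a methyl group on N6. For both reactions alike, H7-C3 is the new bond, B7-H7 is lost, and C3-N6 drops to a single bond. The changed group is bonded to N6 on both sides of each reaction, directly on an atom whose bonds change. Its ester part lies further off, beyond the group's methylene.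

Reactants and products keep the structures optimised at B3LYP-D3(BJ)/def2-SVP, where their harmonic frequencies are computed as well; for both members the reaction energy is taken between the reactant and the product, each at its lowest located minimum, right-hand side less left-hand side; the level B3LYP-D3(BJ)/def2-SVP and the gas phase are common to the four reaction energies; lower means further towards the negative; at 1.0 kcal/mol or less apart, two reaction energies are too close to call; each free energy is that of ideal gases at 1 atm and 298.15 K.

The reaction energies in electronic energy are -37.0 kcal/mol (the (methoxycarbonyl)methyl member) and -39.8 kcal/mol (the acetoxymethyl member); the acetoxymethyl member's reaction energy is the lower of the two, by 2.8 kcal/mol.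

Taken in free energy, the reaction energy is -37.2 kcal/mol in the (methoxycarbonyl)methyl member's case and -38.1 kcal/mol in the acetoxymethyl member's; neither is named as the lower, since 0.9 kcal/mol is too close to call.

The difference, the acetoxymethyl member's reaction energy less the (methoxycarbonyl)methyl member's, is what a formal exchange would cost or give: the acetoxymethyl member's reaction forwards together with the (methoxycarbonyl)methyl member's backwards.

On going from electronic energy to free energy the reaction energy of the (methoxycarbonyl)methyl member shifts by -0.2 kcal/mol, the one of the acetoxymethyl member by +1.7 kcal/mol; the difference reads -2.8 kcal/mol in electronic energy and -0.9 kcal/mol in free energy and so changes by 1.9 kcal/mol.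

For 115 pairs from 80 reactions of the class, the median shift of a reaction energy is 2.0 kcal/mol in size, the median change of a difference 0.6 kcal/mol; eight in ten differences change by 1.2 kcal/mol or less; a lower member can be named in electronic energy in 79 pairs: in free energy the same member is lower in 63, the other in none, and the call is too close in 16; this pair is part of that count.

If a further pair from the class is to be judged, carry the difference in electronic energy over unchanged; eight times out of ten the difference in free energy lies within 1.2 kcal/mol of that; the lower member stays the lower in 63 of 79 pairs that can be ranked; single reaction energies are shifted at least twice as much, 2.0 kcal/mol against 0.6 kcal/mol in the median; the accuracy of the harmonic treatment is not what these counts test.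

This pair's own difference changes by 1.9 kcal/mol between the two settings, outside the rule's 1.2 kcal/mol; the acetoxymethyl member lies lower in electronic energy, while in free energy no lower member can be named.

How often such an estimate holds was counted on some computed cases of the class; for further cases it may hold less often.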